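`C1CC([NH2+:8][BH3-:7])C1.C/[CH:3]=[N:5]/C`

A cyclobutyl group sits on N8 of the amine borane, and a methyl group sits on each of the two reacting atoms of the imine, C3 and N5, in the reaction as drawn: `C1CC([NH2+:8][BH3-:7])C1.C/[CH:3]=[N:5]/C>>C1CC([NH:8][BH2:7])C1.C[CH2:3][NH:5]C`. As drawn, from left to right, this step is a transfer of two hydrogens from an amine borane to an imine. In the amine borane `[BH3-:7][NH2+:8]C1CCC1`, N8 has a formal positive charge and also bears B7, H8 and one other hydrogen. B7 has a formal negative charge and bears H7 and two other hydrogens. In the imine `C/[CH:3]=[N:5]/C`, C3 also bears one hydrogen and is joined to N5 by a double bond. H7 passes from B7 to C3, and H8 passes from N8 to N5. The bonds B7-H7 and H8-N8 break, and the bonds H7-C3 and H8-N5 form. C3-N5 drops to a single bond. The new amine `C[CH2:3][NH:5]C` has an ethyl group on N5, with the former H7 on its methylene carbon C3 and the former H8 on N5. In `[BH2:7][NH:8]C1CCC1` the formal charges are gone, and B7 is left with two hydrogens and N8 with one. Geometries from B3LYP-D3(BJ)/def2-SVP; on them electronic energies in the gas phase, barriers from the separated molecules. Between B3LYP-D3(BJ)/def2-SVP and ωB97M-V/def2-TZVP this step's barrier moves by +8.0 kcal/mol: from 6.3 kcal/mol to 14.3 kcal/mol. Over 73 steps of the class, computed alike, that change has a median of +7.3 kcal/mol; its middle eight tenths run from +6.9 kcal/mol to +8.7 kcal/mol: this step lies inside that span. What carries over to a next step computed alike is the barrier at B3LYP-D3(BJ)/def2-SVP plus the class's median, with an allowance of 1.4 kcal/mol, as an estimate of the barrier at ωB97M-V/def2-TZVP: in the class itself that held for eight of ten or more of the steps. This step's own two misses: 8.0 kcal/mol with nothing added, 0.7 kcal/mol with the median added (13.6 kcal/mol against 14.3 kcal/mol); the second is within the allowance. This step is itself among the 73 steps counted.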